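Look at the two molecules you start with. One is `C[C:5](C)=[CH:7]N`, where C5 carries two methyl groups and is drawn with a double bond to C7, which bears an amino group. The other is `N[CH:1]=[O:6]`, where C1 bears an amino group and is doubly bonded to O6. Now look at the product, `C[C:5]1(C)[C@H:1](N)[O:6][C@@H:7]1N`. What has happened? C5-C1 forms and C7-O6 forms, so a ring of four atoms closes, made of C5, C1, O6 and C7. Inside that ring C5-C7 drops to a single bond, and C1-O6 drops to a single bond as well. The two amino groups and the two methyl groups stay where they were.

How do you put a number on the barrier before you have a calculation of this case? You look for relatives. By what do they count as relatives?

What makes these reactions one class: C5-C1 and C7-O6 form, and C5-C7 and C1-O6 change their bond order; two reactant molecules; the RGD1 data set, computed anew at B3LYP-D3(BJ)/def2-SVP. Nothing else is shared by rule. The numbers of the class are counted over 40 of the reactions of this class from the RGD1 data set that we have computed anew, each with a path of our own that joins its two ends.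

A word on conventions, now that energies are coming: barriers are counted from the complex of the two partners; unless something else is named they are given in electronic energy, in the gas phase, at ωB97M-V/def2-TZVP//B3LYP-D3(BJ)/def2-SVP.

How well does such a card do on its own members? You test it by leaving members out, and the test yields a mean absolute error of 12.3 kcal/mol for the card's own estimate of the barrier in electronic energy (the median of the other members), each member left out in turn. The same test counts how often the card comes close: for 5% of the members the left-out estimate lies within two kcal/mol of the calculated barrier. Keep both numbers in your head while you use the card.

Now the anchor. Over those reactions you find a median barrier of the class of 58.0 kcal/mol in electronic energy above the complex of the two partners. Toward the upper end of the spread stands a 90th-percentile barrier of the class of 71.6 kcal/mol.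

What does that give for our pair of molecules? Here is the outcome: the class card's estimate of 58.7 kcal/mol for the barrier in electronic energy above the complex of the two partners at ωB97M-V/def2-TZVP//B3LYP-D3(BJ)/def2-SVP in the gas phase, made without this reaction, came out 11.1 kcal/mol too high.

The path of this reaction itself has a 47.6 kcal/mol barrier in electronic energy above the complex of the two partners at ωB97M-V/def2-TZVP//B3LYP-D3(BJ)/def2-SVP in the gas phase. And where does the product end up? The two ends of the path are separated by a reaction energy of 7.9 kcal/mol in electronic energy between the minima at the two ends of the path at ωB97M-V/def2-TZVP//B3LYP-D3(BJ)/def2-SVP in the gas phase, and beside it you can set a median reaction energy of the class of 8.9 kcal/mol in electronic energy.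

Last, the geometry of the four reacting atoms. Which lengths does the card offer for the two new bonds? It has a median C5-C1 length of 1.84 Å at the transition states of the class and a 10th-percentile C7-O6 length of 1.93 Å. Turned on this reaction, the class card's estimate of 1.85 Å for C5-C1 at the transition state, made without this reaction, came out 0.03 Å too long. For the other bond, the class card's estimate of 2.12 Å for C7-O6 at the transition state, made without this reaction, came out 0.06 Å too short. The optimised saddle point of this reaction has 1.82 Å for C5-C1 and 2.18 Å for C7-O6 at the transition state. Before you ask how far the bonds have come, note that bond orders are Wiberg bond orders in the IAO basis, at B3LYP-D3(BJ)/def2-SVP. Which of the two new bonds has come further? By that measure C5-C1 is further along than C7-O6 at the transition state. And where on the path does this geometry lie? By the calculation, the saddle point is central.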